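`C[C:1]1=[C:6](Br)[C@@H:5]2[C:7](=O)[O:3][C@H:2]1[C:10](C(F)(F)F)=[CH:4]2`

The bonds to watch are C5-C7 and C2-O3, in this step: `C[C:1]1=[C:6](Br)[C@@H:5]2[C:7](=O)[O:3][C@H:2]1[C:10](C(F)(F)F)=[CH:4]2>>O=[C:7]=[O:3].C[c:1]1[cH:2][c:10](C(F)(F)F)[cH:4][cH:5][c:6]1Br`. As drawn, from left to right, this step is a retro-Diels-Alder loss of carbon dioxide from the bicyclic adduct of a 2-pyrone and an alkyne.

The left side is one molecule, the bicyclic adduct. Its bridgeheads, C2 and C5, each carry one hydrogen, and three bridges of two atoms each link them. In the first bridge, C1 carries a methyl group and is bonded to C2, C6 carries a bromine atom and is bonded to C5, and C6-C1 is drawn as a double bond. In the second, C10 carries a trifluoromethyl group and is bonded to C2, C4 carries a hydrogen and is bonded to C5, and C4-C10 is the other drawn double bond. The third bridge is the ester: C7, with its carbonyl oxygen, is bonded to C5, and O3 is bonded to C2.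

The right side is two molecules. One is carbon dioxide, made of C7, O3 and the carbonyl oxygen. The other is a substituted benzene, with a six-membered carbon ring. In it, C2 stands between C1 and C10, and C10 lies across the ring from C6.

C5-C7 breaks and C2-O3 breaks. No pair of atoms is bonded on the right that was unbonded on the left. O3-C7 rises to a double bond. C5-C4, C5-C6, C10-C2 and C2-C1 gain double-bond character as bonds of the benzene ring, where C6-C1 and C4-C10 are ring bonds too.

By reaction energy is meant the difference between the separate, relaxed molecules of the two sides; the comparison is of electronic energies in the gas phase; one set of geometries, optimised at B3LYP-D3(BJ)/def2-SVP, serves both levels. The reaction energy of this step is -51.9 kcal/mol at B3LYP/def2-SVP, -46.2 kcal/mol at B3LYP-D3(BJ)/def2-SVP; the shift is +5.7 kcal/mol. For this class (367 counted steps), the shift has its median at +5.7 kcal/mol; +5.4 kcal/mol to +6.4 kcal/mol holds eight of ten; this step, one of those counted, lies inside that span. For a further step in this class, the reaction energy at B3LYP-D3(BJ)/def2-SVP is estimated as the one at B3LYP/def2-SVP plus 5.7 kcal/mol, give or take 0.7 kcal/mol, as far as that span reaches from the median; that margin is on the change of level alone. Worked on this step, -51.9 kcal/mol plus 5.7 kcal/mol makes -46.2 kcal/mol: the value at B3LYP-D3(BJ)/def2-SVP, to the tenth.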